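I start with what the forecaster could see. It had the two drawn structures, the list of bonds that change, and the question. It had no number from any calculation.

The reactant is `CC1(C)C[C:1](C)(O)[CH:7]1[OH:5]`. It is a ring of four carbons. C7 carries the hydroxyl group made of O5 and H5. C1 sits next to it in the ring and carries a methyl group and a second hydroxyl group. The product is `C[CH:1](O)CC(C)(C)[CH:7]=[O:5]`, an open chain that ends in an aldehyde. I read off the changes. C1-C7 breaks. O5-H5 breaks. C1-H5 forms. C7-O5 rises to a double bond. The ring opens, and H5 moves from oxygen to carbon.

Now the forecaster's reasoning. The forecaster pictured a tight handover of hydrogen across a small cyclic array, and it reasoned that such a transfer would be costly. It expected no acid-base help, since the hydrogen would go to carbon. Against this, the forecaster argued that opening the small carbon ring and making a carbonyl group should pull the barrier down. On geometry, the forecaster reasoned that the ring bond would have to be largely cut before C1 could take the hydrogen. It also thought that the hydrogen would have to travel to a carbon lying at a distance from it. The forecaster concluded that the saddle point should lie past the midpoint, with the oxygen-hydrogen bond expected to be stretched and the new carbon-hydrogen bond expected to be already short.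

I turn to the calculation and take geometry before energy. At the saddle point the reacting atoms C1, C7, O5 and H5 close a ring of four atoms, and the path has a single stage. I begin with the new bond to carbon. The optimised saddle point shows C1-H5 measuring 1.57 Å at the transition state. The forecast of 1.40 Å for C1-H5 came out 0.17 Å too short. For reference, the finished bond appears as C1-H5 measuring 1.11 Å at the product end of the path.

Next, the bond that H5 leaves. It starts as O5-H5 measuring 0.97 Å at the reactant end of the path, and the saddle point has O5-H5 measuring 1.32 Å at the transition state. On this distance: the forecast of 1.30 Å for O5-H5 came out 0.02 Å too short, which counts as a hit.

The ring bond comes next. I find C1-C7 measuring 1.56 Å at the reactant end of the path and then C1-C7 measuring 1.95 Å at the transition state.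

Lengths alone do not tell me how far each bond has come. I need bond orders, and a convention: charges are IAO charges and bond orders are Wiberg bond orders in the IAO basis, at B3LYP-D3(BJ)/def2-SVP. Bond by bond, C1-H5 stands at 18% of its change in bond order at the transition state, and O5-H5 stands at 70% of its change in bond order. For the ring bond, C1-C7 stands at 53% of its change in bond order. Over the set, the three forming and breaking bonds have made 47% of their change in bond order on average. Where does that place the saddle point? The blind forecast that the transition state would be late does not hold: this is a central transition state.

The energy is left. One convention before it: unless something else is named, an energy here is an electronic energy at ωB97M-V/def2-TZVP on geometries from B3LYP-D3(BJ)/def2-SVP in the gas phase, and a barrier is counted from the minimum at the reactant end of the path. The step ends with a reaction energy of -6.3 kcal/mol in electronic energy between the minima at the two ends of the path at ωB97M-V/def2-TZVP//B3LYP-D3(BJ)/def2-SVP in the gas phase. How high is the climb? Two other levels come in as a 74.9 kcal/mol barrier in electronic energy above the minimum at the reactant end of the path at B3LYP-D3(BJ)/def2-SVP in the gas phase and a 78.0 kcal/mol barrier in electronic energy above the minimum at the reactant end of the path at M06-2X/def2-TZVP//B3LYP-D3(BJ)/def2-SVP in the gas phase. The reference value is a 77.8 kcal/mol barrier in electronic energy above the minimum at the reactant end of the path at ωB97M-V/def2-TZVP//B3LYP-D3(BJ)/def2-SVP in the gas phase. As for the height, the blind forecast of 52.0 kcal/mol for the barrier in electronic energy above the minimum at the reactant end of the path at ωB97M-V/def2-TZVP//B3LYP-D3(BJ)/def2-SVP in the gas phase came out 25.8 kcal/mol too low.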